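In `C[C:3](=[CH2:5])[O:2][CH2:4]/[CH:8]=[CH:6]/CO` the ether oxygen O2 links two unsaturated fragments. On one side it is bonded to C3, which carries a methyl group and a double bond to the methylene carbon C5. On the other side it is bonded to the methylene carbon C4, which is joined to C8 of an alkene whose other end, C6, bears a hydroxymethyl group. The atoms O2, C3, C5, C6, C8 and C4 can be arranged as a ring of six atoms, and the transition state has this ring in a chair shape. Within it C5-C6 forms and O2-C4 breaks. C3-O2 rises to a double bond and C4-C8 rises to a double bond. C5-C3 drops to a single bond and C8-C6 drops to a single bond. The product is `C[C:3]([CH2:5][C@@H:6](CO)[CH:8]=[CH2:4])=[O:2]`, a methyl ketone with a terminal alkene and a new stereocentre at C6.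

The forecaster reasoned that the methyl group on C3 would stabilise the developing ketone and so pull the barrier toward the bottom of the range expected for shifts of this kind. The hydroxymethyl group on C6 was expected to act as a simple alkyl-type substituent with a small effect on the barrier. For the reaction energy, the forecaster argued that trading a carbon-oxygen single bond and a carbon-carbon double bond for a carbonyl group and a carbon-carbon single bond should release energy. It reasoned that the methyl group would stabilise the ketone further, while the terminal alkene of the product would give a part of that back.

A word on convention comes before the numbers: energies are given in electronic energy at ωB97M-V/def2-TZVP//B3LYP-D3(BJ)/def2-SVP in the gas phase, unless something else is named, and a barrier is counted from the reactant at its lowest located minimum. For the chair saddle point the calculation gives a 32.7 kcal/mol barrier in electronic energy above the reactant at its lowest located minimum at ωB97M-V/def2-TZVP//B3LYP-D3(BJ)/def2-SVP in the gas phase. The blind forecast of 27.0 kcal/mol for the barrier in electronic energy above the reactant at its lowest located minimum at ωB97M-V/def2-TZVP//B3LYP-D3(BJ)/def2-SVP in the gas phase came out 5.7 kcal/mol too low. Across the whole step the computed balance is a -21.1 kcal/mol reaction energy in electronic energy between the separate, relaxed molecules of the two sides at ωB97M-V/def2-TZVP//B3LYP-D3(BJ)/def2-SVP in the gas phase. On that side of the ledger, the blind forecast of -18.0 kcal/mol for the reaction energy in electronic energy between the separate, relaxed molecules of the two sides at ωB97M-V/def2-TZVP//B3LYP-D3(BJ)/def2-SVP in the gas phase came out 3.1 kcal/mol too high.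

The same saddle point can be counted from another starting point. Followed back along the path, it stands with a 29.1 kcal/mol barrier in electronic energy above the minimum at the reactant end of the path at ωB97M-V/def2-TZVP//B3LYP-D3(BJ)/def2-SVP in the gas phase.

The level of theory is the remaining variable, with the structures kept fixed: on the geometries optimised at B3LYP-D3(BJ)/def2-SVP, the saddle point's and those of the minima on both sides, the barrier in electronic energy above the reactant at its lowest located minimum in the gas phase comes to 26.6 kcal/mol at B3LYP-D3(BJ)/def2-SVP, 25.2 kcal/mol at B3LYP-D3(BJ)/6-31G(d), 32.4 kcal/mol at M06-2X/6-311+G(d,p), 32.9 kcal/mol at ωB97X-D/def2-TZVP and 32.7 kcal/mol at ωB97M-V/def2-TZVP. Against the level of the geometries themselves, in electronic energy in the gas phase, the change from B3LYP-D3(BJ)/def2-SVP to B3LYP-D3(BJ)/6-31G(d)//B3LYP-D3(BJ)/def2-SVP lowers the barrier, counted from the reactant at its lowest located minimum, by 1.5 kcal/mol. For the next functional, in electronic energy in the gas phase, the change from B3LYP-D3(BJ)/def2-SVP to M06-2X/6-311+G(d,p)//B3LYP-D3(BJ)/def2-SVP raises the barrier, counted from the reactant at its lowest located minimum, by 5.8 kcal/mol. Finally, in electronic energy in the gas phase, the change from B3LYP-D3(BJ)/def2-SVP to ωB97X-D/def2-TZVP//B3LYP-D3(BJ)/def2-SVP raises the barrier, counted from the reactant at its lowest located minimum, by 6.2 kcal/mol.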